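How high is the barrier when an allyl group slides from boron to carbon over a boat, and how high is it over a chair?

The starting structure is `C[N+:8]([B-:5](F)(F)[CH2:7][C:3](c1cccnc1)=[CH2:4])=[CH2:1]`. Boron B5 carries two fluorines and the formal negative charge. It is bonded to N8, which carries a methyl group and the formal positive charge and stands in a double bond to the methylene C1. The fourth bond of B5 goes to C7, a methylene joined to C3. C3 holds a pyridyl ring, attached at the third position of that ring, and a double bond to the terminal methylene C4. C4 and C1 are both methylene ends, and a bond between them closes a ring through C3, C7, B5 and N8.

The step as drawn is `C[N+:8]([B-:5](F)(F)[CH2:7][C:3](c1cccnc1)=[CH2:4])=[CH2:1]>>C[N:8]([B:5](F)F)[CH2:1][CH2:4][C:3](c1cccnc1)=[CH2:7]`. C4-C1 forms and C7-B5 breaks. C3-C7 rises to a double bond, C4-C3 drops to a single bond, and N8-C1 drops to a single bond. In the product `[CH2:7]=[C:3]([CH2:4][CH2:1][N:8](C)[B:5](F)F)c1cccnc1` the formal charges on B5 and N8 are gone, C7 is the terminal methylene on C3, and C1 and C4 make a two-carbon link between N8 and C3.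

Both paths make and break these same bonds and reach this same product. The fork lies in the name. In each, the reacting atoms form a ring of six atoms at the saddle point: in the allyl shift over the boat they lie roughly as in the boat form of cyclohexane, and in the allyl shift over the chair roughly as in its chair form. Three questions are open. How far apart are the atoms of the two drawn bonds at each saddle point? How high is each barrier? And what differs between the two saddle points?

Start with the boat: the optimised structure has 2.10 Å for C4-C1 and 1.85 Å for C7-B5 at the transition state of the allyl shift over the boat path. Now the chair, where the calculation locates 2.10 Å for C4-C1 and 1.76 Å for C7-B5 at the transition state of the allyl shift over the chair path.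

Energies come next, with one convention for them: the setting, unless another is named: electronic energy, ωB97M-V/def2-TZVP//B3LYP-D3(BJ)/def2-SVP, the gas phase, with a barrier measured from the reactant at its lowest located minimum. At the two ends of the path, the reaction energy in electronic energy between the reactant and the product, each at its lowest located minimum at ωB97M-V/def2-TZVP//B3LYP-D3(BJ)/def2-SVP in the gas phase on the allyl shift over the boat path, -23.3 kcal/mol, and that on the allyl shift over the chair path, -23.1 kcal/mol, are about the same. Between those ends stands the saddle point of each path, and the calculation gives this for the pair of barriers: from the allyl shift over the boat path to the allyl shift over the chair path the barrier in electronic energy above the reactant at its lowest located minimum at ωB97M-V/def2-TZVP//B3LYP-D3(BJ)/def2-SVP in the gas phase goes down by 9.2 kcal/mol, from 17.6 kcal/mol to 8.4 kcal/mol. On these barriers, the allyl shift over the chair path is favoured over the allyl shift over the boat path, of the paths computed.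

What differs between the two saddle points? For this question, by bond order is meant the Wiberg bond order in the IAO basis, by charge the IAO charge, at B3LYP-D3(BJ)/def2-SVP. Begin with what they have in common: the two paths are about the same in the C4-C1 distance, the charge on C7, the charge on B5 and the charge on C1, all at the transition state. Then the bond that breaks: C7-B5 at the transition state of the allyl shift over the chair path, 1.76 Å, is shorter than that bond at the transition state of the allyl shift over the boat path, 1.85 Å. As for C4, the calculation assigns a charge of -0.33 e on C4 at the transition state of the allyl shift over the boat path and a charge of -0.31 e on C4 at the transition state of the allyl shift over the chair path.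

Where along its path does each saddle point stand? The transition state of the allyl shift over the boat path is central, and the transition state of the allyl shift over the chair path is early. Within the chair saddle point, which of the two drawn bonds has moved on further? At the transition state of the allyl shift over the chair path, C7-B5 is less advanced than C4-C1.

Read once more with the energies of the geometry optimisation, the barrier in electronic energy above the reactant at its lowest located minimum at B3LYP-D3(BJ)/def2-SVP in the gas phase on the allyl shift over the chair path, 4.2 kcal/mol, is lower than that on the allyl shift over the boat path, 13.1 kcal/mol.

And the C7-B5 distance at the transition state: how does it go with the barrier?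

In this pair the lower barrier in electronic energy above the reactant at its lowest located minimum at ωB97M-V/def2-TZVP//B3LYP-D3(BJ)/def2-SVP in the gas phase goes with the shorter C7-B5 distance at the transition state.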